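Take no bond on trust, and start with those in `[CH2:4]=[S+:5][O-:8].FC(F)(F)[C:6]1=[CH:3]CCC1>>FC(F)(F)[C@:6]12CCC[C@H:3]1[CH2:4][S:5][O:8]2`. C4-C3 and O8-C6 have to be made, and both are new links between the two molecules on the left. No drawn bond has to be broken outright. C4-S5 drops to a single bond, and C3-C6 drops to a single bond. S5-O8 is drawn single on both sides. The step drawn here, read from left to right, is a 1,3-dipolar cycloaddition of a sulfine (a thiocarbonyl oxide) to an alkene. The ring that holds the reacting double bond sits under the dipole's middle atom, and the group on that ring's reacting carbon points away from that atom.

Now check the two molecules atom by atom. In `[CH2:4]=[S+:5][O-:8]`, C4 is a methylene end, S5 carries the formal positive charge and O8 carries the formal negative one. The other molecule, `FC(F)(F)[C:6]1=[CH:3]CCC1`, is a five-membered ring with one double bond. On that double bond, C6 bears the trifluoromethyl group and C3 bears one hydrogen. The product `FC(F)(F)[C@:6]12CCC[C@H:3]1[CH2:4][S:5][O:8]2` holds two five-membered rings that share one bond. In that product C4 stands between C3 and S5, and O8 stands between S5 and C6. The pairing on the drawing is worth a second look: C4 goes to C3, O8 goes to C6, and the trifluoromethyl group stays on the carbon that takes the oxygen. C4 keeps its two hydrogens, and C3 keeps its one.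

The drawing gives no height and no place on the path, so those have to come from the calculation. For all that comes, energies are given in electronic energy at B3LYP-D3(BJ)/def2-SVP in the gas phase, unless something else is named, and a barrier is counted from the complex of the two partners. Likewise, bond orders are Wiberg bond orders in the IAO basis. The path has a single stage.

How far apart do C4 and C3 stand, and O8 and C6, at a point on the way up? 24% into the stretch of the path in which the bonds change, the electronic energy at B3LYP-D3(BJ)/def2-SVP in the gas phase stands at 13.1 kcal/mol above the complex of the two partners; C4-C3 is 2.41 Å long (bond order 0.17), O8-C6 is 2.40 Å long (0.12).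

Where, then, does the transition state lie? The transition state comes at 41% of the stretch of the path in which the bonds change.

A place in the stretch is one measure, but how much of their change in bond order have C4-C3 and O8-C6 made at that saddle point? The two forming bonds have made 34% of their change in bond order at the transition state, on average: by that measure (under 40% early, over 60% late) it is early; where it lies on the way, in per cent of the stretch, is another measure.

And how high does that saddle point stand? The calculation gives a barrier in electronic energy above the complex of the two partners at B3LYP-D3(BJ)/def2-SVP in the gas phase that comes to 16.0 kcal/mol. Beside it stands a barrier in electronic energy above the complex of the two partners at ωB97M-V/def2-TZVP//B3LYP-D3(BJ)/def2-SVP in the gas phase that comes to 24.6 kcal/mol.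

Past the saddle point, what has become of C4-C3 and O8-C6? 98% into the stretch of the path in which the bonds change, the electronic energy at B3LYP-D3(BJ)/def2-SVP in the gas phase stands at 27.3 kcal/mol below the complex of the two partners; C4-C3 is 1.56 Å long (bond order 0.98), O8-C6 is 1.64 Å long (0.85). The point at 98% of that stretch is not the path's end: its energy stands 12.3 kcal/mol above the minimum at the product end of the path. The whole step has a reaction energy of -39.6 kcal/mol in electronic energy between the minima at the two ends of the path at B3LYP-D3(BJ)/def2-SVP in the gas phase. Oxidised sulfur needs a larger basis than def2-SVP. B3LYP-D3(BJ)/def2-SVP puts this step's reaction energy too low: on the same geometries ωB97M-V/def2-TZVP gives -33.3 kcal/mol.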